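On seeing `O[CH2:5][CH:2](O)[CH2:3][OH:4]>>[O:4]=[CH2:3].[H][H].O/[CH:5]=[CH:2]\O`, the forecaster thought of a fragmentation through a cyclic array of six atoms. Three bonds break in this step: C5-H5, C2-C3 and O4-H4. H5-H4 forms, C5-C2 rises to a double bond, and C3-O4 rises to a double bond as well. The forecaster pictured H5, C5, C2, C3, O4 and H4 in one ring with the electrons shifting around it.

How hard should that be? The forecaster reasoned that the hydroxyl groups would help only in a limited way. It argued that two strong bonds to hydrogen would have to break along with a carbon-carbon bond. It also thought the open chain too flexible to be well prepared for the ring. From this the forecaster guessed a figure for the barrier.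

What should the bonds look like at the transition state? The forecaster expected C2-C3 to be stretched but still present. C5-H5 was thought to lengthen too, and H5 should already be partly bonded to H4. The forecaster concluded that the transition state would be central because breaking and forming would both be under way and neither complete.

Does the change come as one event? Along the path the bonds change in one stage. The saddle point on that path has a single imaginary frequency of 1127i cm-1.

Which bonds carry the motion in that mode? Of the stretching of the four forming and breaking bonds in the imaginary mode, C5-H5 makes up 40%, and of the stretching of the four forming and breaking bonds in the imaginary mode, O4-H4 makes up 36%. For the carbon-carbon bond, of the stretching of the four forming and breaking bonds in the imaginary mode, C2-C3 makes up 3%.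

How far does the hydrogen on carbon move away? The path opens with C5-H5 measuring 1.10 Å at the reactant end of the path and reaches the saddle point with C5-H5 measuring 1.64 Å at the transition state. The forecast of 1.40 Å for C5-H5 was 0.24 Å too short.

And the carbon skeleton? Here the same two points give C2-C3 measuring 1.52 Å at the reactant end of the path and C2-C3 measuring 2.16 Å at the transition state. The forecast of 2.10 Å for C2-C3 was 0.06 Å too short, which counts as a hit.

What of the oxygen side and the new bond between the hydrogens? On the oxygen side the path has O4-H4 measuring 0.96 Å at the reactant end of the path and then O4-H4 measuring 1.35 Å at the transition state. The new bond shows H5-H4 measuring 0.90 Å, against H5-H4 measuring 0.76 Å at the product end of the path.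

What do the charges on the two hydrogens do? The charges are IAO charges and the bond orders are of Wiberg's kind, in the IAO basis, at B3LYP-D3(BJ)/def2-SVP. The hydrogen on carbon appears as H5 with a charge of 0.13 e at the reactant end of the path and then H5 with a charge of -0.09 e at the transition state. The hydrogen on oxygen appears as H4 with a charge of 0.34 e at the reactant end of the path and then H4 with a charge of 0.15 e at the transition state.

How far have the bonds come at the saddle point? The two bonds that end up double appear with a bond order of 1.39 for C5-C2 and a bond order of 1.49 for C3-O4. Among the breaking bonds, the bond order of C2-C3 at the transition state, 0.39, is larger than that of C5-H5, 0.29. Of the changes in bond order, at the transition state, C2-C3 and H5-H4 are about equally far along. On average the four forming and breaking bonds stand at 62% of their change in bond order at the transition state, with a synchronicity of 0.96 at the transition state. The blind forecast that the transition state would be central does not hold: the transition state is late.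

What does all this cost in energy? Barriers are counted from the minimum at the reactant end of the path; unless something else is named they are given in electronic energy, in the gas phase, at ωB97M-V/def2-TZVP//B3LYP-D3(BJ)/def2-SVP. The step carries a reaction energy in electronic energy between the minima at the two ends of the path at ωB97M-V/def2-TZVP//B3LYP-D3(BJ)/def2-SVP in the gas phase that comes to 44.9 kcal/mol. And the barrier itself? Keeping the structures of the saddle point and of the minima on both sides as B3LYP-D3(BJ)/def2-SVP gave them, the barrier in electronic energy above the minimum at the reactant end of the path in the gas phase is 80.2 kcal/mol at B3LYP-D3(BJ)/def2-SVP, 91.9 kcal/mol at M06-2X/def2-TZVP and 92.0 kcal/mol at ωB97M-V/def2-TZVP. The blind forecast of 72.0 kcal/mol for the barrier in electronic energy above the minimum at the reactant end of the path at ωB97M-V/def2-TZVP//B3LYP-D3(BJ)/def2-SVP in the gas phase was 20.0 kcal/mol too low.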